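Drawn reaction, for later me: `n1cc(c(cc1)-c1cn(nc1)C)/[CH:2]=[CH:1]/C(=O)Nc1ccccc1.[cH:8]1[cH:9][cH:7]o[cH:4]1>>n1n(cc(c1)-c1ccncc1[C@@H:2]1[C@@H:1](C(=O)Nc2ccccc2)[C@@H:4]2O[C@H:7]1[CH:9]=[CH:8]2)C`. On the left, the alkene carbons are C1 and C2. C1 carries the amide carbonyl, and the amide nitrogen bears a phenyl ring. C2 carries the pyridine ring, and the neighbouring ring carbon bears a methylated pyrazole ring. In the furan, C7 and C4 flank the ring oxygen, while C9 and C8 are the other two carbons. On the right, C2-C7 and C1-C4 are new bonds, and the oxygen bridges C4 and C7. C2-C1 becomes a single bond. C7-C9 and C8-C4 each drop to a single bond, and C9-C8 rises to a double bond.

In kind, the step is a Diels-Alder reaction.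

The forecaster had the structures, the bonds that change, the method and what was asked, and no number. The forecaster reasoned that furan would be a poor diene because reaction would sacrifice the stabilization of its ring. It reasoned that one amide group would activate the alkene only moderately because the nitrogen lone pair would donate into the carbonyl. The forecaster argued that the pyridine ring on C2 would hurt too, since its conjugation with the alkene would be partly lost at the saddle point. The forecaster judged that this alkene would be less reactive than a simple acrylamide. For the geometry, the forecaster reasoned that the amide would polarize the alkene and would make C2 the electrophilic end. It reasoned that the pyridine would compete only weakly as an acceptor at C1. The forecaster inferred that C2-C7 should be the shorter of the two distances at the saddle point, with C1-C4 the longer one.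

Now the numbers.

The structures and energies rest on OrbMol v2, which is a neural network potential. The potential imitates ωB97M-V/def2-TZVPD. A small network taught on similar steps at the potential's target DFT level corrected both geometries and energies.

Values are gas-phase electronic energy, counted from the separated molecules.

Across the two sides of the step, the computation finds a reaction energy that comes to -10.8 kcal/mol between the separate, relaxed molecules of the two sides. For the climb itself, this step has a barrier that comes to 20.2 kcal/mol. The blind forecast of 20.0 kcal/mol for the barrier turned out 0.2 kcal/mol too low. The path was traced from a single initial conformer.

In the product, the two new bonds appear with C2-C7 measuring 1.57 Å at the product end of the path and a C1-C4 distance of 1.57 Å at the product end of the path.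

Next, the saddle point. Wiberg bond orders and charges come from GFN2-xTB. The two new bonds appear as C2-C7 with a bond order of 0.41 in the transition state and C1-C4 with a bond order of 0.33. The old alkene bond appears as C2-C1 with a bond order of 1.39. The furan ring carbons give C7-C9 with a bond order of 1.29, C9-C8 with a bond order of 1.56 and C8-C4 with a bond order of 1.31. The furan has given up electron density at the saddle point, and the substrate has taken up electron density at the saddle point.

Last, the distances. The computed saddle point shows C2-C7 of length 2.06 Å. The forecast of 2.08 Å for C2-C7 lay 0.02 Å too long. The other new bond comes with C1-C4 at 2.17 Å at the saddle point. The guess of 2.33 Å for C1-C4 was 0.16 Å too long. The carbonyl group on the alkene lies under the diene (endo), and the other approach is not told here.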